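Let us start with what stands on the board. One partner, `CC[C:9]#[N+:3][CH2-:8]`, carries an ethyl group on C9, a formally positive N3 next to it, and a formally negative methylene end, C8. The other, `COB(OC)[C:1]#[CH:2]`, is a terminal alkyne with a boron atom on C1 that bears two methoxy groups, while C2 has only hydrogen. In the product `CC[C:9]1=[N:3][CH2:8][C:1](B(OC)OC)=[CH:2]1` the bonds C9-C2 and C8-C1 are new bonds, the formal charges are gone, and the molecule is a ring of five atoms.

What would one say before any number? The forecaster reasoned that the three-atom unit is very reactive and has its high-lying occupied orbital on the methylene end, though that placement is probably mistaken, since in such a dipole this orbital is usually largest on the nitrile carbon, C9. It thought that the empty orbital on boron pulls down the unoccupied orbital of the alkyne, and that the methoxy groups temper this pull. The forecaster pictured the dipole as bent and already prepared for bonding, and it thought the linear alkyne would need hardly any distortion, so the climb should be short. For the energy of the whole step, the forecaster argued that two pi bonds are traded for two sigma bonds and that the charges vanish, so the release should be very large.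

Now we need a convention: barriers are counted from the complex of the two partners; unless something else is named they are given in electronic energy, in the gas phase, at ωB97M-V/def2-TZVP//B3LYP-D3(BJ)/def2-SVP. With that agreed, the saddle point stands as a 6.2 kcal/mol barrier in electronic energy above the complex of the two partners at ωB97M-V/def2-TZVP//B3LYP-D3(BJ)/def2-SVP in the gas phase. On the height of the climb, the blind forecast of 9.0 kcal/mol for the barrier in electronic energy above the complex of the two partners at ωB97M-V/def2-TZVP//B3LYP-D3(BJ)/def2-SVP in the gas phase lies 2.8 kcal/mol over the calculated value. At the other end of the path we find a reaction energy in electronic energy between the minima at the two ends of the path at ωB97M-V/def2-TZVP//B3LYP-D3(BJ)/def2-SVP in the gas phase that comes to -88.1 kcal/mol. The blind forecast of -70.0 kcal/mol for the reaction energy in electronic energy between the minima at the two ends of the path at ωB97M-V/def2-TZVP//B3LYP-D3(BJ)/def2-SVP in the gas phase lies 18.1 kcal/mol over the calculated value.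

We now walk the same saddle point through the kinds of energy. The vibrations come in at their ground level, and going from electronic energy to electronic energy with zero-point energy at B3LYP-D3(BJ)/def2-SVP in the gas phase moves the barrier, counted from the complex of the two partners, by 0.1 kcal/mol, which counts as about the same. The enthalpy of activation is the gap in heat content between the saddle point and its starting minimum, thermal terms included. For this step we write a 5.4 kcal/mol barrier in enthalpy above the complex of the two partners at ωB97M-V/def2-TZVP//B3LYP-D3(BJ)/def2-SVP in the gas phase. Next on the board comes an 8.9 kcal/mol barrier in free energy (harmonic, 1 atm) above the complex of the two partners at ωB97M-V/def2-TZVP//B3LYP-D3(BJ)/def2-SVP in the gas phase. Treating the soft vibrations differently, we get a 7.7 kcal/mol barrier in free energy (low modes after Grimme, 1 atm) above the complex of the two partners at ωB97M-V/def2-TZVP//B3LYP-D3(BJ)/def2-SVP in the gas phase. The standard state is the remaining entry, and with it we note an 8.9 kcal/mol barrier in free energy (harmonic, 1 M) above the complex of the two partners at ωB97M-V/def2-TZVP//B3LYP-D3(BJ)/def2-SVP in the gas phase.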